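In `C[S:6][O:4][C:7]1([C:9]#[C:1]C#N)CCCC1` the sulfur S6 carries a methyl group and is joined to O4. O4 sits on C7, a member of a ring of five carbon atoms, and C7 also bears the alkyne that runs from C9 to C1. C1 carries the cyano group. In `C[S@@:6](=[O:4])[C:1](=[C:9]=[C:7]1CCCC1)C#N` C1 bears both the sulfur and the cyano group, and C9 stands between two double bonds, one to C1 and one to C7. With labels on the reacting atoms, the step is `C[S:6][O:4][C:7]1([C:9]#[C:1]C#N)CCCC1>>C[S@@:6](=[O:4])[C:1](C#N)=[C:9]=[C:7]1CCCC1`. As drawn, from left to right, this step is a [2,3]-sigmatropic rearrangement of a propargylic sulfenate to an allenyl sulfoxide.

The drawing fixes what must change: C1-S6 forms and C7-O4 breaks, while C9-C7 rises to a double bond, O4-S6 rises to a double bond and C1-C9 drops from a triple to a double bond. The reacting atoms S6, O4, C7, C9 and C1 form a ring of five atoms at the transition state.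

The forecaster pictured a compact and well-organised transition state. It reasoned that soft, nucleophilic sulfur should bond readily to C1 with its cyano group, mistaking C1 for the electrophilic end, which in a cyanoalkyne is the far carbon, C9. The forecaster thought the quaternary C7 would bring the alkyne and the sulfenate close together. It concluded that the rearrangement should proceed readily. The forecaster also reasoned that the weak sulfur-oxygen single bond would give way to a very strong sulfoxide bond. It expected this gain to outweigh the cost of turning an alkyne into an allene. The forecaster concluded that the step should release energy.

How high is the climb? Energies are given in electronic energy at ωB97M-V/def2-TZVP//B3LYP-D3(BJ)/def2-SVP in the gas phase and a barrier is counted from the reactant at its lowest located minimum, unless something else is named. The calculation arrives at a barrier that comes to 22.1 kcal/mol in electronic energy above the reactant at its lowest located minimum at ωB97M-V/def2-TZVP//B3LYP-D3(BJ)/def2-SVP in the gas phase. The blind forecast of 17.0 kcal/mol for the barrier in electronic energy above the reactant at its lowest located minimum at ωB97M-V/def2-TZVP//B3LYP-D3(BJ)/def2-SVP in the gas phase was 5.1 kcal/mol too low.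

A change of method comes next. Keeping the structures of the saddle point and of the minima on both sides as B3LYP-D3(BJ)/def2-SVP gave them, the barrier in electronic energy above the reactant at its lowest located minimum in the gas phase is 18.6 kcal/mol at B3LYP-D3(BJ)/def2-SVP, 17.4 kcal/mol at B3LYP-D3(BJ)/6-31G(d), 26.0 kcal/mol at M06-2X/6-311+G(d,p) and 22.1 kcal/mol at ωB97M-V/def2-TZVP. Two of those values can be set against the level of the geometries. Set against B3LYP-D3(BJ)/def2-SVP, B3LYP-D3(BJ)/6-31G(d)//B3LYP-D3(BJ)/def2-SVP lowers the barrier, counted from the reactant at its lowest located minimum, by 1.2 kcal/mol; both barriers are in electronic energy in the gas phase. Set against B3LYP-D3(BJ)/def2-SVP, M06-2X/6-311+G(d,p)//B3LYP-D3(BJ)/def2-SVP raises the barrier, counted from the reactant at its lowest located minimum, by 7.4 kcal/mol; both barriers are in electronic energy in the gas phase.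

The medium comes last, in four continuum settings. The barrier, counted from the reactant at its lowest located minimum, moves by 0.6 kcal/mol on the way from the gas phase into a conductor-like polarizable continuum model of acetonitrile, at B3LYP-D3(BJ)/def2-SVP, in electronic energy: the two values count as about the same. The barrier, counted from the reactant at its lowest located minimum, moves by 0.5 kcal/mol on the way from the gas phase into the SMD (solvation model based on density) continuum model of acetonitrile, at B3LYP-D3(BJ)/def2-SVP, in electronic energy: the two values count as about the same. The second solvent comes with its own pair of models. The barrier, counted from the reactant at its lowest located minimum, moves by 0.3 kcal/mol on the way from the gas phase into a conductor-like polarizable continuum model of toluene, at B3LYP-D3(BJ)/def2-SVP, in electronic energy: the two values count as about the same. The barrier, counted from the reactant at its lowest located minimum, moves by 0.2 kcal/mol on the way from the gas phase into the SMD (solvation model based on density) continuum model of toluene, at B3LYP-D3(BJ)/def2-SVP, in electronic energy: the two values count as about the same.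

There remains the place where the step leads. The path closes on a reaction energy of 7.8 kcal/mol in electronic energy between the minima at the two ends of the path at B3LYP-D3(BJ)/def2-SVP in the gas phase. The step shows a reaction energy of -2.0 kcal/mol in electronic energy between the minima at the two ends of the path at ωB97M-V/def2-TZVP//B3LYP-D3(BJ)/def2-SVP in the gas phase. It also has a reaction energy of -2.1 kcal/mol in electronic energy between the reactant and the product, each at its lowest located minimum at ωB97M-V/def2-TZVP//B3LYP-D3(BJ)/def2-SVP in the gas phase. The blind forecast of -24.0 kcal/mol for the reaction energy in electronic energy between the reactant and the product, each at its lowest located minimum at ωB97M-V/def2-TZVP//B3LYP-D3(BJ)/def2-SVP in the gas phase was 21.9 kcal/mol too low.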